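`CC(C)(C)/[CH:4]=[CH:7]/[CH2:2][SiH:6](C)C`

Both reactions move one silicon atom along the same three-carbon chain. In each, a dimethylsilyl group starts on the methylene carbon C2, C2 is joined to C7, and C7 carries a double bond to C4. Si6-C4 forms and Si6-C2 breaks, while C2-C7 rises to a double bond and C7-C4 drops to a single bond. The tert-butyl member runs as `CC(C)(C)/[CH:4]=[CH:7]/[CH2:2][SiH:6](C)C>>CC(C)(C)[C@H:4]([SiH:6](C)C)[CH:7]=[CH2:2]`, the 4-fluorophenyl member as `C[SiH:6](C)[CH2:2]/[CH:7]=[CH:4]/c1ccc(F)cc1>>C[SiH:6](C)[C@@H:4](c1ccc(F)cc1)[CH:7]=[CH2:2]`. The four reacting atoms and the two methyl groups on silicon are common to both.

One thing differs: the group on C4. C4 is the atom that gains the bond to silicon, and the change therefore sits directly on a reacting atom. What has to be known? Does this group alter the barrier at all? If it does, does the difference appear at the bond forming on C4, or at the bond breaking on C2, with C7 in between? Does the end of the step differ?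

The barrier comes first, and its terms need stating: barriers are counted from the reactant at its lowest located minimum; unless something else is named they are given in electronic energy, in the gas phase, at ωB97M-V/def2-TZVP//B3LYP-D3(BJ)/def2-SVP. In the calculation, going from the tert-butyl member to the 4-fluorophenyl member lowers the barrier in electronic energy above the reactant at its lowest located minimum at ωB97M-V/def2-TZVP//B3LYP-D3(BJ)/def2-SVP in the gas phase by 1.7 kcal/mol, from 49.9 kcal/mol to 48.2 kcal/mol.

A barrier is one number, and the saddle points have to be examined bond by bond. Progress is judged from bond orders, and the bond orders are of Wiberg's kind, in the IAO basis, at B3LYP-D3(BJ)/def2-SVP. The group stands on C4. The bond to ask about next is Si6-C4. Has it come as far in one member as in the other? In the computed structures, the two members are about the same in the mean share of their change in bond order that the two forming and breaking bonds have made and the share of its change in bond order that Si6-C4 has made, all at the transition state.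

Within each saddle point, how do the two silicon bonds stand against each other? Here the calculation has it that at the transition state of the tert-butyl member, Si6-C4 is less advanced than Si6-C2, and at the transition state of the 4-fluorophenyl member, Si6-C2 is further along than Si6-C4.

That leaves the breaking bond, at the other end of the chain from the varied group. How far has Si6-C2 come? Side by side, the share of its change in bond order that Si6-C2 has made at the transition state of the 4-fluorophenyl member, 81%, is larger than that at the transition state of the tert-butyl member, 74%.

How evenly do the forming and breaking bonds change in each member? The computed values say that the synchronicity at the transition state of the tert-butyl member, 0.56, is larger than that at the transition state of the 4-fluorophenyl member, 0.48. And where on the path do the saddle points stand? Along the path, the transition state is central in both members.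

Where does the step end? With silicon on C4 and the double bond between C2 and C7, the reaction energy in electronic energy between the separate, relaxed molecules of the two sides at ωB97M-V/def2-TZVP//B3LYP-D3(BJ)/def2-SVP in the gas phase for the tert-butyl member, 4.0 kcal/mol, and that for the 4-fluorophenyl member, 3.8 kcal/mol, are about the same.

One more question remains: what do the energies from the method that produced the geometries say about the barriers? Computed that way, the barrier in electronic energy above the reactant at its lowest located minimum at B3LYP-D3(BJ)/def2-SVP in the gas phase for the 4-fluorophenyl member, 48.6 kcal/mol, is lower than that for the tert-butyl member, 52.1 kcal/mol.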